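`CC(=O)O[CH2:7][C:6]1([Se@@:8](C)=[O:5])CCC1`

Look at the two neighbouring carbons. C6 is a quaternary carbon of a four-membered ring, and it bears the selenium Se8, which carries a methyl group and a doubly bonded oxygen, O5. Next door, C7 is a methylene carbon bearing an acetoxy group through its ester oxygen; H7 is one of its two hydrogens. The step as drawn: `CC(=O)O[CH2:7][C:6]1([Se@@:8](C)=[O:5])CCC1>>CC(=O)O[CH:7]=[C:6]1CCC1.C[Se:8][OH:5]`. As drawn, from left to right, this step is a selenoxide syn elimination. One molecule goes in and two come out. Note the atoms involved: O5 on Se8 is the oxygen that picks up H7, and H7 comes from C7, the carbon next to the one holding selenium. H7-O5 forms and H7-C7 breaks. C6-Se8 breaks too, which takes the selenium off the ring carbon. C7-C6 rises to a double bond. The organic product is an enol acetate: its new double bond runs from the ring carbon C6 out to C7, and C7 now bears the acetoxy group and one hydrogen. In the small selenium product, O5 bears the former H7 and is singly bonded to Se8. On geometries from B3LYP-D3(BJ)/def2-SVP throughout: electronic energies in the gas phase, with barriers from the reactant at its lowest located minimum. This step's barrier is 23.3 kcal/mol at B3LYP-D3(BJ)/def2-SVP and 25.3 kcal/mol at B3LYP-D3(BJ)/def2-TZVP: it moves by +2.0 kcal/mol. The moves of 151 steps computed alike in its class have the median +2.6 kcal/mol; eight of ten of those steps lie between +1.6 kcal/mol and +3.2 kcal/mol: this step lies inside that span. Take the barrier at B3LYP-D3(BJ)/def2-SVP of a next step computed alike and add the median of its class; the barrier at B3LYP-D3(BJ)/def2-TZVP should lie within 1.0 kcal/mol of that: the sum lay that near in eight of ten or more of the steps counted. With nothing added this step's barriers at B3LYP-D3(BJ)/def2-SVP and at B3LYP-D3(BJ)/def2-TZVP lie 2.0 kcal/mol apart; after the median is added the sum, 25.9 kcal/mol, stands 0.6 kcal/mol away, within the allowance. The 151 steps counted do not include this step.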